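`Brc1ccc([CH2:4][OH:7])cc1.C[CH:9]=[O:5]>>Brc1ccc([CH:4]=[O:7])cc1.C[CH2:9][OH:5]`

`FC(F)[CH2:4][OH:7].C[CH:9]=[O:5]>>FC(F)[CH:4]=[O:7].C[CH2:9][OH:5]`

The pair shown is made of two reactions of a single class: from left to right as drawn, an uncatalysed transfer of two hydrogens from an alcohol to a carbonyl group each time.

Both reactions share one partner: acetaldehyde stands on the left-hand side of the 4-bromophenyl member and of the difluoromethyl member, and ethanol stands on the right-hand side of each. Beside the acetaldehyde, the left-hand side of the 4-bromophenyl member holds a benzyl alcohol with bromine on the ring, and its right-hand side holds the aldehyde of that alcohol. The difluoromethyl member has a two-carbon alcohol with two fluorines on its end carbon on the left, and the aldehyde of that alcohol on the right. C4 is the alcohol carbon and O7 its oxygen; C9 is the carbonyl carbon of acetaldehyde and O5 its oxygen. The right-hand side has two new bonds, H4-C9 and H7-O5. Two bonds are gone, H4-C4 and O7-H7. C4-O7 rises to a double bond, and C9-O5 drops to a single bond. The one group changed from member to member is the group on C4. In the 4-bromophenyl member, a ring carbon is joined to C4, and the bromine stands para to it. In the difluoromethyl member, a carbon bearing two fluorines is joined to C4. On each side the group sits on C4 itself, on the left on the alcohol carbon, on the right on the aldehyde carbon.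

A difference of 1.0 kcal/mol or less is too close to call; above that, the lower reaction energy is the more negative or less positive one; the same structures, those optimised in the gas phase, are used in both media; either member's reaction energy is a difference between the separate, relaxed molecules of the two sides: right-hand side less left-hand side; the four reaction energies are electronic energies, computed at B3LYP-D3(BJ)/def2-SVP.

In the gas phase the 4-bromophenyl member shows a reaction energy of -3.2 kcal/mol, the difluoromethyl member one of 9.4 kcal/mol; the two differ by 12.6 kcal/mol, with the 4-bromophenyl member the lower.

Taken in a conductor-like polarizable continuum model of acetonitrile, the reaction energy is -2.6 kcal/mol in the 4-bromophenyl member's case and 10.4 kcal/mol in the difluoromethyl member's: the 4-bromophenyl member is lower in reaction energy by 13.0 kcal/mol.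

Run the difluoromethyl member's reaction forwards and the 4-bromophenyl member's backwards, on paper: the energy of that exchange is the difluoromethyl member's reaction energy less the 4-bromophenyl member's.

On going from the gas phase to the conductor-like model of acetonitrile the reaction energy of the 4-bromophenyl member shifts by +0.6 kcal/mol, the one of the difluoromethyl member by +1.0 kcal/mol; with its sign, the difference is +12.6 kcal/mol before and +13.0 kcal/mol after the change, 0.4 kcal/mol apart.

In this class, where 242 pairs of 215 reactions are counted, the median sizes are 0.8 kcal/mol for the shift of a reaction energy and 0.5 kcal/mol for the change of a difference; in eight pairs out of ten the change stays at 1.1 kcal/mol or less; of 153 pairs with a lower member in the gas phase, that member is still the lower in the conductor-like model of acetonitrile in 143, the other one in none, and the call is too close in 10; that count includes this pair.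

For a pair of the class that was not counted, no correction is applied: the difference in the gas phase is taken over in the conductor-like model of acetonitrile, and eight times out of ten that misses by 1.1 kcal/mol or less; of the 153 ranked pairs the ranking survives in 143; for a single reaction energy the median shift is 0.8 kcal/mol, above the difference's 0.5 kcal/mol yet under two times that; whether the continuum model is right in itself, these counts do not say.

Carried over unchanged, this pair's difference would be off by 0.4 kcal/mol, within the 1.1 kcal/mol allowed; the 4-bromophenyl member stays the lower member, in the gas phase and in the conductor-like model of acetonitrile.

How often such an estimate holds was counted on some computed cases of the class; for further cases it may hold less often.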